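The forecaster thought first of a shift of one carbon from nitrogen to the neighbouring oxygen. It reasoned that such a shift would discharge a pair of opposite formal charges.

What do the drawn structures show? The reactant is `C[N+:5](CO)([O-:2])[CH:6](C)N`. N5 carries a formal positive charge and four substituents: a methyl group, a hydroxymethyl group, the oxide oxygen O2 with its formal negative charge, and C6. C6 itself bears a methyl group and a primary amino group. The product is `C[N:5](CO)[O:2][CH:6](C)N`, where no formal charge is drawn. Between the two pictures C6-N5 breaks and C6-O2 forms. N5 and O2 are bonded on both sides, so the three reacting atoms make a ring of three at the saddle point.

What would set the barrier? The forecaster argued that the cost should depend on how well the migrating carbon could carry positive charge. It pictured C6 as a carbon pushed off the cationic nitrogen and caught by the oxide oxygen. The forecaster reasoned that the amino group on C6 would act as a strong donor, so that stretching the old bond should cost less than for a plain alkyl group. The barrier was therefore expected to be of middling height.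

What geometry did that suggest? The forecaster expected the old bond to be stretched but not gone, and it expected the new contact to be somewhat tighter than the old one. It reasoned that a carbon supported by its amino group could approach oxygen before the bond to nitrogen was fully given up. The forecaster judged that a product of lower energy and a heavy reorganisation of bonds should balance, and it guessed a central transition state.

How long are the two bonds at the saddle point? The calculation gives C6-N5 at 2.38 Å and C6-O2 at 2.44 Å at the transition state.

How far has each bond changed there? One convention is needed: by bond order is meant the Wiberg bond order in the IAO basis, by charge the IAO charge, at B3LYP-D3(BJ)/def2-SVP on the data set's geometries. The calculation gives a bond order of 0.11 for C6-N5 at the transition state and a bond order of 0.17 for C6-O2. On the share of each: C6-N5 has made 88% of its change in bond order, and C6-O2 has made 13% of its change in bond order. At the transition state, C6-N5 is further along than C6-O2. On the average of the two: the two forming and breaking bonds have made 50% of their change in bond order on average at the transition state.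

Where does the charge sit? The calculation gives 0.19 e on C6, -0.11 e on N5 and -0.73 e on O2.

How high is the barrier? On the energies: barriers are counted from the reactant as the data set optimised it on its own; unless something else is named they are given in electronic energy, in the gas phase, at B3LYP-D3/TZVP. Bond orders and charges are ours, at B3LYP-D3(BJ)/def2-SVP on the geometries of the RGD1 data set; the energies are that set's own, at B3LYP-D3/TZVP; the set assigned the saddle point to this reaction with a trained classifier, and it reports no path followed from it at a DFT level. The data set lists this step in the opposite direction: the side told here as the reactant is the one that it lists as the product, and the barrier told here is counted from the data set's own energies of the saddle point and of that side. The calculation gives a 46.2 kcal/mol barrier in electronic energy at B3LYP-D3/TZVP in the gas phase (above the reactant as the data set optimised it on its own). For the two sides it gives a reaction energy in electronic energy at B3LYP-D3/TZVP in the gas phase (between the molecules of the two sides, each as the data set optimised it on its own) that comes to -10.5 kcal/mol. The way back has a 56.7 kcal/mol reverse barrier in electronic energy at B3LYP-D3/TZVP in the gas phase (above the product as the data set optimised it on its own).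

What became of each item of the forecast? On the breaking bond: the blind forecast of 2.15 Å for C6-N5 at the transition state came out 0.23 Å too short. On the forming bond: the forecast of 2.05 Å for C6-O2 came out 0.39 Å too short. On the position of the saddle point: the blind forecast that the transition state would be central holds: the saddle point is central. On the height: the blind forecast of 22.0 kcal/mol for the barrier in electronic energy at B3LYP-D3/TZVP in the gas phase (above the reactant as the data set optimised it on its own) came out 24.2 kcal/mol too low.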